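Reading this one as a bench chemist, I start with the frontier orbitals, and for those the two molecules need their names: partner A is `CC(C)[N:8]=[N+:1]=[N-:7]`, which bears N1, N7 and N8, and partner B is `[N:4]#[C:5]C1OCCO1`, which bears N4 and C5. The calculation places the HOMO of partner A at -6.9 eV at B3LYP-D3(BJ)/def2-SVP and the LUMO of partner A at -0.7 eV at B3LYP-D3(BJ)/def2-SVP. Across from them stand the HOMO of partner B at -8.1 eV at B3LYP-D3(BJ)/def2-SVP and the LUMO of partner B at 0.2 eV at B3LYP-D3(BJ)/def2-SVP. These four levels can pair up in two ways, so which pairing leaves the smaller gap? The gap from the HOMO of partner A to the LUMO of partner B at B3LYP-D3(BJ)/def2-SVP, 7.1 eV, is smaller than the gap from the HOMO of partner B to the LUMO of partner A at B3LYP-D3(BJ)/def2-SVP, 7.4 eV.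

Now the drawing itself: `CC(C)[N:8]=[N+:1]=[N-:7].C1COC([C:5]#[N:4])O1>>CC(C)[n:8]1[n:1][n:7][n:4][c:5]1C1OCCO1`. As drawn, from left to right, this step is a 1,3-dipolar cycloaddition of an organic azide to a cyano group.

Two new bonds must form, N8-C5 and N7-N4. N8 is the end of the azide chain that carries the isopropyl group, and N7 is the bare end. C5 is the cyano carbon, and N4 is the cyano nitrogen. The cyano group hangs on a five-membered ring that holds two oxygens, and C5 is attached to the ring carbon between those oxygens. The drawing shows a new ring of N8, N1, N7, N4 and C5. N8-N1, N1-N7 and C5-N4 all stay inside that ring, so their bond orders are worth watching as well. What does the saddle point look like, and what does each partner pay to get there?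

The optimised saddle point has lengths of 1.89 Å for N8-C5 and 2.18 Å for N7-N4 at the transition state, and it carries a single imaginary frequency of 427i cm-1. Set against these are N8-C5 at 1.35 Å at the product end of the path and N7-N4 at 1.35 Å. For a measure of progress, charges are IAO charges and bond orders are Wiberg bond orders in the IAO basis, at B3LYP-D3(BJ)/def2-SVP. How far along the road is this structure? The two forming bonds have made 29% of their change in bond order on average at the transition state, and the transition state is early. Within the azide chain and the cyano group, the calculation has an N8-N1 bond order of 1.38 at the transition state, an N1-N7 bond order of 2.16 and a C5-N4 bond order of 2.47. Is there any intermediate to worry about on the way? The path runs in one stage, with a synchronicity of 0.84 at the transition state.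

Which way has charge moved at this point? Partner A has given up 0.12 e of charge at the transition state, and partner B has taken up 0.12 e of charge at the transition state.

Next comes the price of reaching this shape, and here the energy convention matters: unless something else is named, barriers are counted from the separated molecules and given in free energy (harmonic, 1 atm), in the gas phase, at ωB97M-V/def2-TZVP//B3LYP-D3(BJ)/def2-SVP. What does bending each molecule cost? The electronic distortion energy of partner A at B3LYP-D3(BJ)/def2-SVP in the gas phase, 21.6 kcal/mol, is larger than that of partner B, 9.3 kcal/mol. Against that cost stands an electronic interaction energy of -16.1 kcal/mol between the two distorted partners at the transition state at B3LYP-D3(BJ)/def2-SVP in the gas phase.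

So how high is the step that a chemist has to get over? The calculation arrives at a barrier of 34.8 kcal/mol at ωB97M-V/def2-TZVP//B3LYP-D3(BJ)/def2-SVP in the gas phase, in free energy (harmonic, 1 atm), above the separated molecules. And where does the step end? It closes with a -19.7 kcal/mol reaction energy at ωB97M-V/def2-TZVP//B3LYP-D3(BJ)/def2-SVP in the gas phase, in free energy (harmonic, 1 atm), between the separate, relaxed molecules of the two sides.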